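`C[C:9](Cl)=[CH2:2].Fc1cc(F)cc([C:5](=[O:8])[O:4][OH:7])c1`

Both reactions share one partner, `[CH2:2]=[C:9](C)Cl`, and one reacting group, the peroxy acid function with its atoms C5, O8, O4, O7 and H7. In both, O7 passes to the carbon-carbon double bond: C2-O7 and C9-O7 form, O7-O4 breaks, O7-H7 breaks and H7-O8 forms. The product `C[C@]1(Cl)CO1` holds a three-membered ring.

The group on C5 is what differs. `C[C:9](Cl)=[CH2:2].Fc1cc(F)cc([C:5](=[O:8])[O:4][OH:7])c1>>C[C@:9]1(Cl)[CH2:2][O:7]1.Fc1cc(F)cc([C:5]([OH:8])=[O:4])c1` carries 3,5-difluorophenyl there, and `C[C:9](Cl)=[CH2:2].Clc1ccc([C:5](=[O:8])[O:4][OH:7])cc1>>C[C@@:9]1(Cl)[CH2:2][O:7]1.Clc1ccc([C:5]([OH:8])=[O:4])cc1` carries 4-chlorophenyl. As drawn, C5 keeps the same three neighbours on both sides. It is bonded to O4, which loses O7, and to O8, which takes up H7. Does the exchange touch the barrier? Does it touch the way the bonds share out the change?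

How high is the barrier in each member? What follows is electronic energy at ωB97M-V/def2-TZVP on geometries from B3LYP-D3(BJ)/def2-SVP in the gas phase wherever nothing else is named, with each barrier counted from the separated molecules. Going from the 4-chlorophenyl member to the 3,5-difluorophenyl member lowers the barrier in electronic energy above the separated molecules at ωB97M-V/def2-TZVP//B3LYP-D3(BJ)/def2-SVP in the gas phase by 1.1 kcal/mol, from 24.9 kcal/mol to 23.8 kcal/mol.

How far has each bond come at the transition state, member against member? The charges are IAO charges and the bond orders are of Wiberg's kind, in the IAO basis, at B3LYP-D3(BJ)/def2-SVP. The two members are about the same in the share of its change in bond order that C2-O7 has made, the share of its change in bond order that C9-O7 has made, the share of its change in bond order that H7-O8 has made, the share of its change in bond order that O7-H7 has made, the share of its change in bond order that O7-O4 has made, the charge on C2, the charge on C9, the charge on O7, the charge on H7, the charge on O4 and the charge on O8, all at the transition state. And the place of that transition state on the path? The transition state is early in both members.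

O4 is bonded to C5, and O7-O4 is the bond to ask about next. Has it come further than the two bonds at H7? At the transition state of the 3,5-difluorophenyl member, O7-O4 is further along than H7-O8, and at the transition state of the 3,5-difluorophenyl member, O7-H7 is less advanced than O7-O4. O7-O4 is further along than H7-O8 at the transition state of the 4-chlorophenyl member, and at the transition state of the 4-chlorophenyl member, O7-O4 is further along than O7-H7.

O8, the other neighbour of C5, receives H7. How do the two bonds at H7 stand to each other? H7-O8 and O7-H7 are about equally far along at the transition state of the 3,5-difluorophenyl member, and at the transition state of the 4-chlorophenyl member, H7-O8 and O7-H7 are about equally far along.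

Then the two bonds from O7 to the partner. C2 carries two hydrogens, and C9 carries the chlorine and the methyl group. Which of the two has come further? C2-O7 is further along than C9-O7 at the transition state of the 3,5-difluorophenyl member, and at the transition state of the 4-chlorophenyl member, C2-O7 is further along than C9-O7. And how does O7-O4 stand to C9-O7? O7-O4 is further along than C9-O7 at the transition state of the 3,5-difluorophenyl member, and at the transition state of the 4-chlorophenyl member, O7-O4 is further along than C9-O7.

Where does the step end? The calculation has a reaction energy of -51.4 kcal/mol in electronic energy between the separate, relaxed molecules of the two sides at ωB97M-V/def2-TZVP//B3LYP-D3(BJ)/def2-SVP in the gas phase for the 3,5-difluorophenyl member. Beside it stands a reaction energy of -51.0 kcal/mol in electronic energy between the separate, relaxed molecules of the two sides at ωB97M-V/def2-TZVP//B3LYP-D3(BJ)/def2-SVP in the gas phase for the 4-chlorophenyl member. The reaction energy in electronic energy between the separate, relaxed molecules of the two sides at ωB97M-V/def2-TZVP//B3LYP-D3(BJ)/def2-SVP in the gas phase for the 4-chlorophenyl member, -51.0 kcal/mol, and that for the 3,5-difluorophenyl member, -51.4 kcal/mol, are about the same.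

And the barriers with the method used for the geometries? The computed value is a 12.1 kcal/mol barrier in electronic energy above the separated molecules at B3LYP-D3(BJ)/def2-SVP in the gas phase for the 3,5-difluorophenyl member. Its counterpart is a 13.0 kcal/mol barrier in electronic energy above the separated molecules at B3LYP-D3(BJ)/def2-SVP in the gas phase for the 4-chlorophenyl member. The barrier in electronic energy above the separated molecules at B3LYP-D3(BJ)/def2-SVP in the gas phase for the 4-chlorophenyl member, 13.0 kcal/mol, and that for the 3,5-difluorophenyl member, 12.1 kcal/mol, are about the same.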